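`C[CH:8]1[CH2:6][C:4](=O)C(=O)N[CH2:9]1`

Three bonds have to be dealt with as the atoms are drawn: C9-C4 forms, C8-C9 breaks and C6-C4 breaks. The bond C8-C6 rises to a double bond.

What does that make of the molecule? The reactant `C[CH:8]1[CH2:6][C:4](=O)C(=O)N[CH2:9]1` is a six-membered ring that holds an amide nitrogen, two neighbouring carbonyl groups and a methyl-bearing carbon, C8. C8 and C6 leave as the alkene `C[CH:8]=[CH2:6]`. C9 and C4, each of which was joined to one of the departing carbons, are joined to each other instead, so what remains is the four-membered ring `O=C1N[CH2:9][C:4]1=O`.

Which atoms take part at the saddle point? C4, C6, C8 and C9: the reacting atoms form a ring of four atoms there.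

Where do the structures come from? The saddle point and the minima on both sides of it were optimised at B3LYP-D3(BJ)/def2-SVP in the gas phase; each other level named below is a single point on those structures.

How are the energies counted? The convention is this: unless something else is named, an energy here is an electronic energy at B3LYP-D3(BJ)/def2-SVP in the gas phase, and a barrier is counted from the minimum at the reactant end of the path.

How high is the barrier for trading two ring bonds against one new one, and what does it cost to reach the products? For the climb the calculation gives a 91.3 kcal/mol barrier in electronic energy above the minimum at the reactant end of the path at B3LYP-D3(BJ)/def2-SVP in the gas phase. Across the whole step it finds a reaction energy of 42.8 kcal/mol in electronic energy between the minima at the two ends of the path at B3LYP-D3(BJ)/def2-SVP in the gas phase.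

What is left when the dispersion term is taken away? The single points give a 91.3 kcal/mol barrier in electronic energy above the minimum at the reactant end of the path at B3LYP/def2-SVP//B3LYP-D3(BJ)/def2-SVP in the gas phase. As for the term itself, at B3LYP-D3(BJ)/def2-SVP, in electronic energy, the D3(BJ) dispersion term moves the barrier, counted from the minimum at the reactant end of the path, by 0.1 kcal/mol, which counts as about the same. For the step from end to end, the same single points yield a reaction energy of 40.9 kcal/mol in electronic energy between the minima at the two ends of the path at B3LYP/def2-SVP//B3LYP-D3(BJ)/def2-SVP in the gas phase.

What does the remaining level say of the same saddle point? Its single points put the products at a reaction energy of 42.2 kcal/mol in electronic energy between the minima at the two ends of the path at M06-2X/def2-TZVP//B3LYP-D3(BJ)/def2-SVP in the gas phase. The climb comes out as a 94.6 kcal/mol barrier in electronic energy above the minimum at the reactant end of the path at M06-2X/def2-TZVP//B3LYP-D3(BJ)/def2-SVP in the gas phase. For the shift, set against B3LYP-D3(BJ)/def2-SVP, M06-2X/def2-TZVP//B3LYP-D3(BJ)/def2-SVP raises the barrier, counted from the minimum at the reactant end of the path, by 3.2 kcal/mol, both in electronic energy in the gas phase.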